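Which bonds change in this step, and how high is its barrier?

Let us begin with the drawing: `C[C:5]#[N+:6][CH-:4]/[C:10](C)=[C:7](/c1c(F)c(F)c(F)c(F)c1F)[CH3:2]>>C/[CH:5]=[N:6]/[CH:4]=[C:10](/C)[C:7](c1c(F)c(F)c(F)c(F)c1F)=[CH2:2]`. C5 carries a methyl group and a triple bond to the positively charged N6. C4, on the other side of that nitrogen, carries the formal negative charge and one hydrogen. C10 bears a second methyl group, and C7 bears a pentafluorophenyl group and the methyl carbon C2, which holds H2.

As drawn, from left to right, this step is a [1,6] shift of hydrogen from a methyl group, cis to the dipole on the far carbon of the vinyl group, to the nitrile carbon of a C-vinyl nitrile ylide, giving a 2-azatriene.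

The chain linking C2 to C5 runs through C7, C10, C4 and N6, which makes six atoms counting both ends. H2 passes from one end of that chain to the other: the H2-C2 bond breaks and the H2-C5 bond forms. C2 is left with two hydrogens and becomes a methylene end, and C5 now bears the former H2 beside its methyl group. C2-C7 rises to a double bond. C7-C10 drops to a single bond, and C10-C4 rises to a double bond. The triple bond at the nitrile carbon is drawn as a double bond to nitrogen in the product. The reactant has its two formal charges on the neighbouring atoms N6 and C4, and the product is drawn with none. Along the product's chain from C2 to C5, three double bonds alternate with two single bonds.

All barriers rest on electronic energies from B3LYP-D3(BJ)/def2-SVP; a barrier is counted from the reactant at its lowest located minimum; the structures are the gas-phase ones throughout, and a solvent model is laid on them in single-point calculations.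

This step's barrier is 12.4 kcal/mol in the gas phase and 12.8 kcal/mol in a conductor-like polarizable continuum model of toluene, and the shift is +0.4 kcal/mol.

Across the 166 steps counted in this class, eight of ten shifts lie from +0.4 kcal/mol to +0.8 kcal/mol, around a median of +0.6 kcal/mol; this step belongs to those counted and lies at the lower edge of that span.

With a further step of the class in view, the barrier in the conductor-like model of toluene is estimated as the one in the gas phase plus 0.6 kcal/mol, plus or minus 0.2 kcal/mol (so far does the span reach from its median); the margin is on the shift alone, not on how true the continuum model is.

Worked through for this step, 12.4 kcal/mol plus 0.6 kcal/mol equals 13.0 kcal/mol, and the calculation in the conductor-like model of toluene has 12.8 kcal/mol, a distance of 0.2 kcal/mol, inside the margin; the barrier in the gas phase, left as it is, lies 0.4 kcal/mol from the value computed in the conductor-like model of toluene.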